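The forecaster could see the two reactants, `NCO` and `[H]/N=N\N=C`, the two products, `C=N` and `C=NN(N)O`, and the list of bonds that change. It could see no energy, no distance and no bond order. With labels on the reacting atoms the reaction is `[NH2:6][CH2:9][OH:8].[H]/[N:7]=[N:4]\N=C>>[NH:6]=[CH2:9].C=N[N:4]([NH2:7])[OH:8]`.

The drawings alone say this. The first reactant carries an amino group and a hydroxyl group on one carbon, C9. It gives up the hydrogen H6 from N6 and the hydroxyl oxygen O8 from C9. Both go to the nitrogen-nitrogen double bond of the second reactant. N6-H6 breaks and C9-O8 breaks. H6-N7 forms and O8-N4 forms. C9-N6 rises to a double bond, and N4-N7 drops to a single bond. At the transition state the reacting atoms form a ring of six atoms.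

The forecaster reasoned that a carbon-oxygen single bond and a nitrogen-nitrogen pi bond are traded for a weak oxygen-nitrogen bond and a carbon-nitrogen pi bond. It reasoned that the energy balance should therefore be close to even or mildly unfavourable, so that the transition state should be central. For the barrier, the forecaster argued that the carbon-oxygen bond would have to be largely broken at the saddle point. It thought that the oxygen-nitrogen bond replacing it would be a poor substitute. It also thought that the hydrogen would move between two nitrogens without any strong acid-base push. The forecaster judged that cyclic transfers of this kind with a heavy-atom bond to break should be costly, and that nothing in these structures would ease that. For the two breaking bonds it expected a stretched carbon-oxygen distance and a stretched N-H distance.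

The saddle point and the energies are the RGD1 data set's: electronic energies at B3LYP-D3/TZVP in the gas phase, each side as the set optimised it, each molecule on its own. The set assigned the saddle point to this reaction with a trained classifier and reports no path followed from it at a DFT level. Bond orders (Wiberg, IAO basis) and IAO charges are ours, at B3LYP-D3(BJ)/def2-SVP on the set's geometries.

I take the hydrogen to begin with. The optimised saddle point has N6-H6 measuring 1.47 Å at the transition state, and the forecast of 1.25 Å for N6-H6 was 0.22 Å too short. On the receiving side the same structure shows H6-N7 measuring 1.15 Å. Next comes the hydroxyl group, where the geometry has C9-O8 measuring 2.15 Å. On that distance: the forecast of 1.95 Å for C9-O8 was 0.20 Å too short. The new contact to nitrogen appears as O8-N4 measuring 2.28 Å.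

Bond orders tell how much bonding stands behind these distances. For the two breaking bonds, the bond order of N6-H6 at the transition state, 0.31, and that of C9-O8, 0.29, are about the same. For the two forming bonds, the bond order of H6-N7 at the transition state, 0.59, is larger than that of O8-N4, 0.25. In shares of the whole change, C9-O8 has made 70% of its change in bond order at the transition state, and O8-N4 has made 28% of its change in bond order. The four forming and breaking bonds have made 57% of their change in bond order on average. As for where the saddle point lies between the two sides, the blind forecast that the transition state would be central holds: this is a central transition state.

Now the energies. The balance of the step comes out as a reaction energy of 34.4 kcal/mol. At this level, with each molecule on its own, the step is further uphill than the blind forecast of close to even or mildly unfavourable. The way back has a 14.3 kcal/mol reverse barrier above the separate products. In the forward direction the calculation finds a 48.7 kcal/mol barrier above the separate reactants; the blind forecast of 38.0 kcal/mol for the barrier was 10.7 kcal/mol too low. A second calculation, at the more reliable ωB97M-V/def2-TZVP//B3LYP-D3(BJ)/def2-SVP and with each molecule at its lowest located minimum, gives this step a forward barrier of 61.0 kcal/mol.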